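Notes to self on this four-centre step. The forecaster had the structures, the bonds that change, the level, the medium and the question in hand, and it saw no number of the calculation.

The step as drawn is `C=[CH:1][O:3][CH2:7][O:4]CN>>[O:3]=[CH2:7].C=[CH:1][O:4]CN`. Reading the chain from the vinyl end: C1 carries the double bond, O3 links C1 to the methylene carbon C7, C7 links on to O4, and O4 carries a methylene group bearing the amine nitrogen. Going by the labels, C1-O4 forms, C1-O3 and C7-O4 break, and C7-O3 rises to a double bond. The two products are `[CH2:7]=[O:3]` and `C=[CH:1][O:4]CN`. The reacting atoms C1, O3, C7 and O4 form a ring of four atoms at the transition state.

The forecaster argued that this ring would force two sigma bonds to break and one to form with poor overlap. The forecaster judged that the alkene would give C1 only limited support, since O4 would arrive at the carbon holding O3. O3 should help C7 as C7-O4 loosens, and the amine nitrogen should make O4 a somewhat better nucleophile toward C1. The forecaster concluded that these effects would temper the barrier without making it low. The forecaster pictured C1-O3 and C7-O4 stretched past their normal length but still partly bonded. The forecaster reasoned that trading an acetal for a carbonyl plus a vinyl ether would cost little energy, and it concluded that the transition state would lie near the middle of the path.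

Start with the height of the step. Barriers are counted from the minimum at the reactant end of the path; unless something else is named they are given in electronic energy, in the gas phase, at ωB97M-V/def2-TZVP//B3LYP-D3(BJ)/def2-SVP. For this step the calculation gives a barrier in electronic energy above the minimum at the reactant end of the path at ωB97M-V/def2-TZVP//B3LYP-D3(BJ)/def2-SVP in the gas phase that comes to 72.2 kcal/mol. The blind forecast of 49.0 kcal/mol for the barrier in electronic energy above the minimum at the reactant end of the path at ωB97M-V/def2-TZVP//B3LYP-D3(BJ)/def2-SVP in the gas phase came out 23.2 kcal/mol too low. Next comes a reaction energy of 13.1 kcal/mol in electronic energy between the minima at the two ends of the path at ωB97M-V/def2-TZVP//B3LYP-D3(BJ)/def2-SVP in the gas phase. At this level and between these minima, the step costs more energy than the forecaster expected.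

On to the geometry, beginning with the two breaking bonds as they stand in the reactant: a C1-O3 distance of 1.36 Å at the reactant end of the path and a C7-O4 distance of 1.38 Å. The optimised saddle point has a C1-O3 distance of 1.85 Å at the transition state. The forecast of 1.90 Å for C1-O3 came out 0.05 Å too long, which counts as a hit. The second breaking bond sits at a C7-O4 distance of 1.53 Å. The forecast of 1.98 Å for C7-O4 came out 0.45 Å too long. The forming bond shows a C1-O4 distance of 1.66 Å, against a C1-O4 distance of 1.35 Å at the product end of the path.

A note on the scale for what comes next: the charges are IAO charges and the bond orders are of Wiberg's kind, in the IAO basis, at B3LYP-D3(BJ)/def2-SVP. On the first oxygen, the calculation has O3 with a charge of -0.35 e at the reactant end of the path and O3 with a charge of -0.54 e at the transition state. For the other oxygen the values are O4 with a charge of -0.42 e at the reactant end of the path and O4 with a charge of -0.27 e at the transition state.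

Then the motion across the saddle point. The path runs in one stage, with a single imaginary frequency of 666i cm-1. C1-O3 makes up 44% of the stretching of the three forming and breaking bonds in the imaginary mode, and C1-O4 makes up 39% of the stretching of the three forming and breaking bonds in the imaginary mode. C7-O4 makes up 17% of the stretching of the three forming and breaking bonds in the imaginary mode.

Last, how far each bond has come. The saddle point carries a bond order of 0.62 for C1-O4 at the transition state, a bond order of 0.44 for C1-O3 and a bond order of 0.74 for C7-O4. The bond between C7 and O3 has a bond order of 1.19 for C7-O3. C1-O4 stands at 57% of its change in bond order, and C1-O3 stands at 59% of its change in bond order. C7-O4 stands at 27% of its change in bond order. At the transition state, C1-O3 and C1-O4 are about equally far along, and along the path C1-O3 and C1-O4 change together. The three forming and breaking bonds have made 47% of their change in bond order on average at the transition state. The blind forecast that the transition state would be central holds: this is a central transition state.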